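I begin with what the forecaster could see: the drawn structures and the bonds that change. It could see no number from any calculation. It had the drawing to reason from, and I start from the same place. The step as drawn is `[N-:2]=[N+:4]=[O:9].C[C:5](C)=[CH:7][N+](=O)[O-]>>C[C:5]1(C)[O:9][N:4]=[N:2][C@H:7]1[N+](=O)[O-]`. The step drawn here, read from left to right, is a 1,3-dipolar cycloaddition of nitrous oxide to an alkene. Partner A is `[N-:2]=[N+:4]=[O:9]`, which bears N2, N4 and O9, and partner B is `C[C:5](C)=[CH:7][N+](=O)[O-]`, which bears C5 and C7.

I read the drawing atom by atom. N4 is bonded to N2 and to O9, so partner A is a chain of three atoms. In partner B, C5 and C7 share a double bond. C5 carries two methyl groups. C7 carries one hydrogen and the nitro group. Two bonds form, O9-C5 and N2-C7. The product is a ring of five atoms: O9, N4, N2, C7 and C5. O9-N4 drops to a single bond. C5-C7 drops to a single bond. That much is fixed by the drawing, and I commit to it.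

Now I follow the forecaster. The forecaster reasoned that partner A would be a reluctant dipole. It expected low-lying frontier orbitals on that partner and a terminal oxygen that would be a poor nucleophile. It thought the nitro group would help. The forecaster argued that pairing N2 with C7 and O9 with C5 would be a mismatch, which is probably mistaken: in the usual picture this pairing joins the more nucleophilic end of the dipole, O9, to the electrophilic carbon, C5. The forecaster concluded that this supposed mismatch would add to the barrier. It expected N2-C7 to be substantially developed at the transition state, since it took the nitrogen end to carry the nucleophilic character, probably wrongly, as in nitrous oxide that is usually the electrophilic end. It expected O9-C5 to stay long, since the oxygen should be reluctant to donate and C5 should resist close approach. The forecaster judged that the transition state would be central.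

That is the forecast. I leave it there and turn to the calculation. What kind of path is this? The path runs in one stage.

Next I need the height of the climb. What follows is free energy (low modes after Grimme, 1 atm) at ωB97M-V/def2-TZVP on geometries from B3LYP-D3(BJ)/def2-SVP in the gas phase, with each barrier counted from the complex of the two partners, wherever nothing else is named. The calculation gives a 35.0 kcal/mol barrier at ωB97M-V/def2-TZVP//B3LYP-D3(BJ)/def2-SVP in the gas phase, in free energy (low modes after Grimme, 1 atm), above the complex of the two partners. The blind forecast of 37.0 kcal/mol for the barrier in free energy (low modes after Grimme, 1 atm) above the complex of the two partners at ωB97M-V/def2-TZVP//B3LYP-D3(BJ)/def2-SVP in the gas phase turned out 2.0 kcal/mol too high, which counts as a hit. For the step as a whole I note a -1.6 kcal/mol reaction energy at ωB97M-V/def2-TZVP//B3LYP-D3(BJ)/def2-SVP in the gas phase, in free energy (low modes after Grimme, 1 atm), between the minima at the two ends of the path.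

Now the geometry of the saddle point. I take the nitrogen end of the new ring. The optimised structure has an N2-C7 distance of 2.01 Å at the transition state. The forecast of 2.05 Å for N2-C7 turned out 0.04 Å too long, which counts as a hit. Then I cross to the oxygen end. There the structure has an O9-C5 distance of 2.05 Å. The forecast of 2.40 Å for O9-C5 turned out 0.35 Å too long.

What does the motion across the saddle look like? The structure has a single imaginary frequency of 475i cm-1. N2-C7 makes up 60% of the stretching of the two forming bonds in the imaginary mode, and O9-C5 makes up 40% of the stretching of the two forming bonds in the imaginary mode.

I want a yardstick for those distances, so I look at the ring itself. It has an N2-C7 distance of 1.46 Å at the product end of the path and an O9-C5 distance of 1.46 Å.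

Distances are one measure. Bonds can be counted another way. Bond orders are Wiberg bond orders in the IAO basis and charges are IAO charges, at B3LYP-D3(BJ)/def2-SVP. I start with the two new bonds. The bond order of N2-C7 at the transition state, 0.44, is larger than that of O9-C5, 0.34. Then I move to the bonds inside the partners. They stand at a bond order of 1.37 for C5-C7 at the transition state, a bond order of 1.38 for O9-N4 and a bond order of 2.10 for N2-N4.

Which way does charge go between the partners? Partner B has given up 0.13 e of charge at the transition state, and partner A has taken up 0.13 e of charge at the transition state. How do the two orbital gaps between the partners compare? The gap from the HOMO of partner A to the LUMO of partner B at B3LYP-D3(BJ)/def2-SVP, 7.1 eV, and the gap from the HOMO of partner B to the LUMO of partner A at B3LYP-D3(BJ)/def2-SVP, 7.2 eV, are about the same.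

One question remains: how far along is this saddle point? I take each new bond in turn. N2-C7 has covered 44% of the way to its product bond order at the transition state, and O9-C5 has covered 38% of the way to its product bond order. The two forming bonds have made 41% of their change in bond order on average. The blind forecast that the transition state would be central holds: this is a central transition state.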